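`O=[N+]([O-])c1ccc(-c2cc[c:4](-[c:3]3[n:6][o:7][c:8](=O)[o:9]3)cn2)cc1`

Read from the drawing, the carbon C3 of a dioxazolone ring carries the pyridine carbon C4 as its one substituent outside that ring, and its ring neighbours are the nitrogen N6 and the oxygen O9. The reaction as drawn is `O=[N+]([O-])c1ccc(-c2cc[c:4](-[c:3]3[n:6][o:7][c:8](=O)[o:9]3)cn2)cc1>>O=[C:8]=[O:7].O=[N+]([O-])c1ccc(-c2cc[c:4]([N:6]=[C:3]=[O:9])cn2)cc1`. The step drawn here, read from left to right, is a loss of carbon dioxide from a dioxazolone to an isocyanate (the Lossen type).

The reactant is one molecule built from three rings in a row. A benzene ring bears a nitro group, drawn with a positive nitrogen and a negative oxygen, and, para to that group, a pyridine ring. The junction lies at the pyridine carbon next to the pyridine nitrogen. C4 stands para to this junction on the pyridine ring, and one ring carbon bearing hydrogen lies between C4 and the pyridine nitrogen. C4 itself bears no hydrogen.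

The dioxazolone is a five-membered ring made up of C3, N6, O7, C8 and O9. C3 is doubly bonded to N6 and singly bonded to O9, while N6 is singly bonded to O7. C8 lies between the ring oxygens O7 and O9 and carries a carbonyl oxygen outside the ring.

Three bonds break: C4-C3, N6-O7 and C8-O9. One bond forms: C4-N6. The pyridine carbon C4 passes from C3 to the neighbouring N6. C3-O9 rises to a double bond, and O7-C8 rises to a double bond. The benzene ring, the nitro group and the pyridine ring are drawn alike on both sides. The five-membered ring is gone: C8 leaves as carbon dioxide, doubly bonded to O7 and to its carbonyl oxygen, and C4 now bears N6 of an isocyanate group, whose C3 is doubly bonded to both N6 and O9.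

On geometries from B3LYP-D3(BJ)/def2-SVP throughout: electronic energies in the gas phase, with barriers from the reactant at its lowest located minimum. This step's barrier is 42.3 kcal/mol at B3LYP-D3(BJ)/def2-SVP and 37.9 kcal/mol at B3LYP-D3(BJ)/def2-TZVP: it moves by -4.4 kcal/mol. Eight of ten of the 132 steps of its class computed alike show a move between -4.5 kcal/mol and -3.1 kcal/mol, with a median of -3.9 kcal/mol: this step lies inside that span. The barrier at B3LYP-D3(BJ)/def2-SVP with the class's median added came within 0.8 kcal/mol of the barrier at B3LYP-D3(BJ)/def2-TZVP in eight of ten or more of these steps: allow for as much on a next step of the class. This step's own sum, 38.4 kcal/mol, misses its barrier at B3LYP-D3(BJ)/def2-TZVP by 0.5 kcal/mol: within the allowance.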